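I begin with the drawing: `c1c[c:6]([O-:4])c(C(OCc2ccccc2)=O)c(OC)c1.C[CH2:8][Br:5]>>c1(ccccc1)COC(c1[c:6](cccc1OC)[O:4][CH2:8]C)=O.[Br-:5]`. O4 carries the negative charge and is bonded to the ring carbon C6. The ring carbon next to C6 carries the ester group, and the ring carbon beyond that carries a methoxy group. On the other partner, C8 is a methylene carbon bonded to a methyl group and to Br5. Reading across the arrow, O4-C8 forms. C8-Br5 breaks. Bromine stands alone as bromide in the products. The drawing shows a displacement of halide from an alkyl halide by an aryloxide.

What do I open with now? How high is the saddle point? Which number do I call the barrier? Does that number change with the kind of energy, and with the zero?

I need an energy now. From here on, counting starts at the separate molecules, with gas-phase electronic energy, if nothing else is said. The source of the structures and energies is OrbMol v2, a neural network potential. For this step the computation gives a 3.3 kcal/mol barrier above the separated molecules, in electronic energy. A single starting conformer underlies the barrier.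

I commit to that number and change the kind of energy. I go straight from the bare electronic energy to free energy. The treatment of low modes after Grimme gives each vibration an entropy between that of a harmonic oscillator and that of a free rotor, closer to the rotor the softer the vibration, while zero-point energy and enthalpy stay harmonic. Free energy (low modes after Grimme, 298 K, 1 atm) instead of electronic energy raises the barrier measured from the separated molecules by 13.2 kcal/mol. Next comes a 16.5 kcal/mol barrier above the separated molecules, in free energy.

Now the zero. Two are open to me: the separate molecules, or the pair that the two partners form. I take the pair. Here the computation gives a 14.9 kcal/mol barrier above the two partners' complex, in electronic energy. From the two partners' complex the electronic barrier is 11.6 kcal/mol higher than from the separate molecules. Back in free energy, I note a 16.0 kcal/mol barrier above the partners' complex, in free energy. The potential approximates ωB97M-V/def2-TZVPD.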